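`C/[N:4]=[NH+:9]/[CH2-:3].[H][H]`

Question: how does dihydrogen add across the three-atom unit C3, N9, N4 of `[CH2-:3]/[NH+:9]=[N:4]/C` to give `CNNC`, what does the transition state look like, and how high does it lie?

The forecaster thought at once of a single event in which the small molecule is split by both ends of the three-atom unit. As drawn, C3 carries a formal negative charge, N9 a formal positive charge, and N4 bears a methyl group. The labelled reaction is `C/[N:4]=[NH+:9]/[CH2-:3].[H][H]>>C[NH:4][NH:9][CH3:3]`. To fix the names, partner A is `[CH2-:3]/[NH+:9]=[N:4]/C`, which bears C3, N4 and N9, and partner B is `[H][H]`, which bears Ha and Hb. Reading the drawn structures, C3-Ha forms, N4-Hb forms, and Hb-Ha breaks, and the reacting atoms make a ring of five atoms at the saddle point.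

The forecaster reasoned that the two ends of the unit would have to bend toward one small molecule. It reasoned also that dihydrogen should be hard to polarise, so a real barrier was expected. The forecaster argued that trading one bond between the hydrogens and a delocalised unit for two new bonds to hydrogen should release much energy, and that this should pull the saddle point toward the reactant side. Against this, the forecaster judged that the bond between the hydrogens would already have to be noticeably stretched for charge to pass across, so it expected a central transition state. The forecaster pictured the carbon end as the reactive terminus, pushing its lone pair into the antibonding orbital of dihydrogen (probably a mistake, since the nucleophilic end of an azomethine imine like this one is the terminal nitrogen), and it expected the new bond at carbon to be correspondingly close to made at the saddle point.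

Now the calculation, beginning with geometry. The optimised saddle point is identified by a single imaginary frequency of 1112i cm-1. The breaking bond starts with Hb-Ha measuring 0.77 Å at the reactant end of the path, and at the top of the path the structure has Hb-Ha measuring 0.95 Å at the transition state. For this distance, the forecast of 0.95 Å for Hb-Ha came out exactly right, which counts as a hit. At the carbon end the same structure shows C3-Ha measuring 1.70 Å, on its way to C3-Ha measuring 1.11 Å at the product end of the path. The blind forecast of 1.52 Å for C3-Ha at the transition state came out 0.18 Å too short. The nitrogen end completes the ring, with N4-Hb measuring 1.50 Å.

How far have the bonds come at this point? A convention is needed here: by bond order is meant the Wiberg bond order in the IAO basis, by charge the IAO charge, at B3LYP-D3(BJ)/def2-SVP. The two new bonds are taken as a pair: the bond order of C3-Ha at the transition state, 0.35, and that of N4-Hb, 0.38, are about the same. The bond being given up keeps an Hb-Ha bond order of 0.55 at the transition state. Over the whole set, the three forming and breaking bonds have made 40% of their change in bond order on average, and the calculation assigns a synchronicity of 0.95 at the transition state. As for the course of events, along the path the bonds change in one stage. The flow of charge between the molecules is also at hand: partner A has given up 0.04 e of charge at the transition state. On where the saddle point lies along the path, the blind forecast that the transition state would be central does not hold: the transition state is early.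

What remains is the height. The convention comes first: energies are given in electronic energy at ωB97M-V/def2-TZVP//B3LYP-D3(BJ)/def2-SVP in the gas phase, unless something else is named, and a barrier is counted from the separated molecules. Two other functionals on the same geometry are quoted for orientation: the optimisation method itself yields a 14.3 kcal/mol barrier in electronic energy above the separated molecules at B3LYP-D3(BJ)/def2-SVP in the gas phase. A second functional returns an 18.9 kcal/mol barrier in electronic energy above the separated molecules at M06-2X/def2-TZVP//B3LYP-D3(BJ)/def2-SVP in the gas phase. The reference value of this answer is a 16.7 kcal/mol barrier in electronic energy above the separated molecules at ωB97M-V/def2-TZVP//B3LYP-D3(BJ)/def2-SVP in the gas phase. Regarding that height, the blind forecast of 23.0 kcal/mol for the barrier in electronic energy above the separated molecules at ωB97M-V/def2-TZVP//B3LYP-D3(BJ)/def2-SVP in the gas phase came out 6.3 kcal/mol too high.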